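What is actually on the page? The reaction as drawn is `CCC[C:6]#[N+:8][S-:1].c1cc([C:3]#[CH:9])co1>>CCC[c:6]1[n:8][s:1][cH:9][c:3]1-c1ccoc1`. In the first molecule, C6 carries a propyl chain and is triply bonded to N8, which carries the positive charge, and N8 is joined to S1, which carries the negative charge. In the second molecule, C3 carries a furan ring, while C9 at the other end of the triple bond carries one hydrogen. The product has a new five-membered ring, with the propyl chain and the furan ring on neighbouring ring atoms. Two bonds form, C6-C3 and S1-C9. C6-N8 and C3-C9 are drawn as triple bonds on the left and as ring bonds on the right. The step drawn here, read from left to right, is a 1,3-dipolar cycloaddition of a nitrile sulfide to an alkyne.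

The drawings settle which atoms meet, and they stop there. How high is the barrier to this step, and what exactly does that word refer to? A sceptic accepts no figure until its terms are stated. Unless something else is named, an energy here is an electronic energy at ωB97M-V/def2-TZVP on geometries from B3LYP-D3(BJ)/def2-SVP in the gas phase, and a barrier is counted from the separated molecules. On those terms, the step has a barrier of 11.0 kcal/mol in electronic energy above the separated molecules at ωB97M-V/def2-TZVP//B3LYP-D3(BJ)/def2-SVP in the gas phase.

Is that the one figure this saddle point can carry? To find out, keep the geometries fixed and change only the method that supplies the energy. The barrier in electronic energy above the separated molecules in the gas phase, always with the saddle point and the minima on both sides as optimised at B3LYP-D3(BJ)/def2-SVP, comes to 7.0 kcal/mol at B3LYP-D3(BJ)/def2-SVP, 10.4 kcal/mol at ωB97X-D/def2-SVP, 12.8 kcal/mol at ωB97X-D/def2-TZVP and 11.0 kcal/mol at ωB97M-V/def2-TZVP.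

How large is each shift, taken against the method that produced the geometries? There are two comparisons to check. Going from B3LYP-D3(BJ)/def2-SVP to ωB97X-D/def2-SVP//B3LYP-D3(BJ)/def2-SVP, in electronic energy in the gas phase, raises the barrier, counted from the separated molecules, by 3.5 kcal/mol. Going from B3LYP-D3(BJ)/def2-SVP to ωB97X-D/def2-TZVP//B3LYP-D3(BJ)/def2-SVP, in electronic energy in the gas phase, raises the barrier, counted from the separated molecules, by 5.8 kcal/mol.

Where does the step lead once the barrier is passed? The path ends with a reaction energy of -69.6 kcal/mol in electronic energy between the minima at the two ends of the path at B3LYP-D3(BJ)/def2-SVP in the gas phase. The step has a reaction energy of -76.6 kcal/mol in electronic energy between the minima at the two ends of the path at ωB97M-V/def2-TZVP//B3LYP-D3(BJ)/def2-SVP in the gas phase.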